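`O=[N+]([O-])c1ccc([C:8]#[CH:4])cc1.C[S:5][OH:7]>>C[S@@:5](/[CH:4]=[CH:8]/c1ccc([N+](=O)[O-])cc1)=[O:7]` is the 4-nitrophenyl member, and `FC(F)(F)[C:8]#[CH:4].C[S:5][OH:7]>>C[S@@:5](/[CH:4]=[CH:8]/C(F)(F)F)=[O:7]` is the trifluoromethyl member. The two reactions drawn here belong to one class: read from left to right, each is a syn addition of a sulfenic acid to an alkyne over five centres, giving the vinyl sulfoxide.

The single change between the two structures is the group on C8: the 4-nitrophenyl member carries a benzene ring there, with a nitro group para to the alkyne, and the trifluoromethyl member carries a carbon bearing three fluorines. This group sits directly on a reacting atom, as C8 gains a bond to the former H7. Each alkyne is terminal: C8 is triple-bonded to C4, and C4 bears one hydrogen. The partner in both members is methanesulfenic acid, in which S5 carries a methyl group and O7, and O7 carries H7. Two bonds form and one breaks: C8-H7 forms, C4-S5 forms and O7-H7 breaks. C8-C4, a triple bond in the alkyne, is a double bond in each product. O7 remains on S5 as the sulfoxide oxygen, with S5-O7 going from a single to a double bond, and S5 keeps its methyl group. The products are vinyl sulfoxides in which C4 bears S5 and C8 bears the varied group, the two drawn trans across the double bond.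

Two barriers that lie 1.0 kcal/mol or less apart count as too close to call; the energies at both levels rest on the geometries optimised at B3LYP-D3(BJ)/def2-SVP; a barrier means, for both members, the height above the separated molecules; every barrier below is an electronic energy in the gas phase. For the 4-nitrophenyl member the barrier at B3LYP/def2-SVP is 13.9 kcal/mol, for the trifluoromethyl member it is 8.2 kcal/mol, a gap of 5.7 kcal/mol with the trifluoromethyl member as the lower. At B3LYP-D3(BJ)/def2-SVP one finds a barrier of 8.5 kcal/mol for the 4-nitrophenyl member and of 3.3 kcal/mol for the trifluoromethyl member: the two lie 5.2 kcal/mol apart, and the trifluoromethyl member has the lower barrier. From B3LYP/def2-SVP to B3LYP-D3(BJ)/def2-SVP the 4-nitrophenyl member's barrier moves by -5.4 kcal/mol and the trifluoromethyl member's by -4.9 kcal/mol; the gap between the two, counted as the trifluoromethyl member's barrier less the 4-nitrophenyl member's, changes from -5.7 kcal/mol to -5.2 kcal/mol, by 0.5 kcal/mol. Across 212 counted pairs of 169 reactions in this class, the sizes of the moves have these medians: 6.9 kcal/mol for a barrier, 0.5 kcal/mol for a gap; for eight of ten gaps the move is 1.2 kcal/mol or less; of the 98 pairs whose gap is called at B3LYP/def2-SVP, the order is kept at B3LYP-D3(BJ)/def2-SVP by 79, turned round by none and too close to call for 19; the count holds this pair too. For a further pair of this class, take the gap at B3LYP/def2-SVP as the estimate of the gap at B3LYP-D3(BJ)/def2-SVP, usually to within 1.2 kcal/mol; a single barrier is another matter: its median move, 6.9 kcal/mol, is at least twice the gap's, 0.5 kcal/mol; these numbers leave aside how near either level comes to the truth. For this pair the gap's move is 0.5 kcal/mol: within the 1.2 kcal/mol of eight in ten; and the order stands: the lower barrier is the trifluoromethyl member's at B3LYP/def2-SVP and at B3LYP-D3(BJ)/def2-SVP.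

How often such an estimate holds was counted on some computed cases of the class; for further cases it may hold less often.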